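The forecaster could see the two structures and the bonds that change, and it could see no number from any calculation. With labels on the reacting atoms, the step is `FC(F)(F)[C:4]#[N+:6][O-:7].COC(=O)[CH:9]=[C:2](C)C>>COC(=O)[C@H:9]1[C:4](C(F)(F)F)=[N:6][O:7][C:2]1(C)C`.

The step drawn here, read from left to right, is a 1,3-dipolar cycloaddition of a nitrile oxide to an alkene.

Partner A is `[O-:7][N+:6]#[C:4]C(F)(F)F`, which bears C4, N6 and O7, and partner B is `COC(=O)[CH:9]=[C:2](C)C`, which bears C2 and C9. C4 carries the trifluoromethyl group, and N6 sits between C4 and O7. C9 carries the ester group, and C2 carries two methyl groups. C4 joins C9 and O7 joins C2, so a ring of five atoms closes, C4-N6 drops to a double bond, and C9-C2 drops to a single bond.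

From these structures the forecaster reasoned that the trifluoromethyl group would pull electron density out of partner A and lower its frontier orbitals. It expected the main interaction to run from the donor orbital of partner B into the low-lying acceptor orbital of partner A. That interaction should be concentrated at C4 and at the alkene carbon with the larger coefficient. The forecaster inferred that this would draw C4 and C9 into the tighter contact. It reasoned that the two methyl groups on C2 would hold O7 at a longer distance. The forecaster thought the same two methyl groups would add somewhat to the cost of reaching the saddle point. Both forming bonds should still be long there with the ring far from closed, and the forecaster concluded that the transition state would lie early.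

Now to the calculation, beginning with the saddle point itself. The optimised structure carries a single imaginary frequency of 386i cm-1. Along the path the bonds change in one stage.

Take the two ring-forming contacts one at a time. On the carbon side the optimised structure has C4-C9 measuring 2.23 Å at the transition state. The forecast of 2.12 Å for C4-C9 came out 0.11 Å too short, which counts as a hit. The finished ring has C4-C9 measuring 1.50 Å at the product end of the path.

The oxygen side of the ring comes next, where the saddle point shows O7-C2 measuring 2.40 Å at the transition state. The forecast of 2.42 Å for O7-C2 came out 0.02 Å too long, which counts as a hit. The finished ring then has O7-C2 measuring 1.47 Å at the product end of the path. Motion across the barrier involves both contacts: C4-C9 makes up 63% of the stretching of the two forming bonds in the imaginary mode, and O7-C2 makes up 37% of the stretching of the two forming bonds in the imaginary mode.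

Distances are only part of what a chemist wants from this structure, and the electrons come next. Throughout, charges are IAO charges and bond orders are Wiberg bond orders in the IAO basis, at B3LYP-D3(BJ)/def2-SVP. Partner A brings -0.07 e on C4 at the reactant end of the path, and partner B brings -0.25 e on C9. At the saddle point the same two carbons carry -0.04 e on C4 at the transition state and -0.23 e on C9. At the other new bond, the starting partners have -0.31 e on O7 at the reactant end of the path and 0.10 e on C2. The saddle point puts -0.30 e on O7 at the transition state and 0.12 e on C2 on those atoms.

Bond orders tell how far the ring has come. The two new contacts appear at the saddle point as C4-C9 with a bond order of 0.27 and O7-C2 with a bond order of 0.19. The bonds of the starting partners stand there as C4-N6 with a bond order of 2.09, C9-C2 with a bond order of 1.52 and O7-N6 with a bond order of 1.45. C4-C9 has made 28% of its change in bond order, and O7-C2 has made 21% of its change in bond order. On average the two forming bonds stand at 24% of their change in bond order, and the calculation adds a synchronicity of 0.86 at the transition state. The blind forecast that the transition state would be early holds: the saddle point is early.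

That leaves the energy, the number a chemist planning this ring would ask about. Unless something else is named, barriers are counted from the complex of the two partners and given in electronic energy, in the gas phase, at ωB97M-V/def2-TZVP//B3LYP-D3(BJ)/def2-SVP. Across the full step the calculation has a -49.6 kcal/mol reaction energy in electronic energy between the minima at the two ends of the path at ωB97M-V/def2-TZVP//B3LYP-D3(BJ)/def2-SVP in the gas phase. The climb to the saddle point comes out as a barrier of 15.8 kcal/mol in electronic energy above the complex of the two partners at ωB97M-V/def2-TZVP//B3LYP-D3(BJ)/def2-SVP in the gas phase. The blind forecast of 14.0 kcal/mol for the barrier in electronic energy above the complex of the two partners at ωB97M-V/def2-TZVP//B3LYP-D3(BJ)/def2-SVP in the gas phase came out 1.8 kcal/mol too low, which counts as a hit.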